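In `[CH3:1][OH:6].COC[C:3](C1CCC1)=[O:7]>>[CH2:1]=[O:6].COC[C@@H:3](C1CCC1)[OH:7]`, two bonds have to be made, H1-C3 and H6-O7, and two have to be broken, H1-C1 and O6-H6. As drawn, from left to right, this step is an uncatalysed transfer of two hydrogens from an alcohol to a carbonyl group.

The alcohol is methanol, `[CH3:1][OH:6]`. Its carbon C1 bears three hydrogens, H1 among them, and is singly bonded to O6, which bears H6. The second reactant is the ketone `COC[C:3](=[O:7])C1CCC1`. Its carbonyl carbon C3 is double-bonded to O7 and carries two carbon substituents: a methoxymethyl group, attached through its methylene carbon, and a cyclobutyl group, attached through one carbon of a ring of four. The bonds named above lie outside the cyclobutane ring and outside the methoxymethyl group. No atom carries a formal charge on either side of the equation.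

The two hydrogens come from different atoms of methanol and end on different atoms of the ketone. H1 passes from carbon C1 to carbon C3, and H6 passes from oxygen O6 to oxygen O7. Between the heavy atoms, C1-O6 rises to a double bond and C3-O7 drops to a single bond. Methanol thereby becomes formaldehyde, `[CH2:1]=[O:6]`, in which C1 bears two hydrogens. The ketone becomes the secondary alcohol `COC[C@H:3]([OH:7])C1CCC1`: C3 now bears the former H1 and a hydroxyl oxygen O7, which carries the former H6. With its four different substituents, C3 is a stereocentre, drawn here in one configuration.

Both barriers are electronic energies in the gas phase, counted from the separated molecules, on geometries from B3LYP-D3(BJ)/def2-SVP. +9.3 kcal/mol: by so much this step's barrier moves from B3LYP-D3(BJ)/def2-SVP, 20.6 kcal/mol, to ωB97M-V/def2-TZVP, 29.9 kcal/mol. The class's own record, 75 steps computed alike: a median move of +9.1 kcal/mol, eight of ten from +8.6 kcal/mol to +9.8 kcal/mol: this step lies inside that span. A next step of this class computed alike: its barrier at B3LYP-D3(BJ)/def2-SVP plus the class's median, give or take 0.7 kcal/mol, is what to expect at ωB97M-V/def2-TZVP: it held in eight of ten or more of these steps. For this step too the sum came within the allowance: 29.7 kcal/mol, 0.2 kcal/mol from its barrier at ωB97M-V/def2-TZVP; with nothing added the two barriers lie 9.3 kcal/mol apart; this step is itself among the 75 steps counted.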